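Which bonds have to be made and broken in `O[C:3](O)([CH:5]=[CH2:6])[NH2:9]>>O[C:3](O)=[CH:5][CH2:6][NH2:9]`? N9-C6 has to be made and C3-N9 has to be broken: one bond forms and one breaks.

By its class are meant the steps of two public data sets, computed anew, that share its pattern of bonds formed, broken and changed in order between the same elements.

What is the starting molecule? It is an open chain of three carbons, C3, C5 and C6. C3 is a saturated carbon that bears four groups and carries no hydrogen: two hydroxyl groups, the amino group of N9, and the vinyl group made up of C5 and C6. C5 carries one hydrogen, C6 is a methylene end with two hydrogens, and N9 carries two hydrogens. The one double bond of the reactant lies between C5 and C6.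

What becomes of the nitrogen? One molecule gives one molecule here, with no second reactant. N9 leaves C3 and attaches to C6, at the other end of the chain, and it takes its two hydrogens along. No hydrogen changes its atom as drawn.

What becomes of the carbons of the chain? C5-C6 drops to a single bond. C3-C5 rises to a double bond. Both oxygens stay on C3 as hydroxyl groups.

What do the reacting atoms form on the way? At the saddle point, C3, C5, C6 and N9 form a ring of four atoms.

What is new in the product? In `[NH2:9][CH2:6][CH:5]=[C:3](O)O`, an open chain again, C3 bears its two hydroxyl groups and is joined by a double bond to C5, and the methylene carbon C6 now bears the amino group.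

Gas phase, electronic energies, barriers from the minimum at the reactant end of the path; the geometries come from B3LYP-D3(BJ)/def2-SVP.

-0.6 kcal/mol: by so much this step's barrier moves from B3LYP/def2-SVP, 69.4 kcal/mol, to B3LYP-D3(BJ)/def2-SVP, 68.8 kcal/mol.

Among the 181 steps of its class computed alike the median move is -0.4 kcal/mol; between -1.1 kcal/mol and +0.1 kcal/mol lie eight of ten: this step lies inside that span.

The class's median move, -0.4 kcal/mol, is small: what counts on a next step of this class computed alike is the allowance: the barrier at B3LYP/def2-SVP with the median added came within 0.7 kcal/mol of the barrier at B3LYP-D3(BJ)/def2-SVP in eight of ten or more of these steps.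

On this step itself 69.4 kcal/mol with the median added gives 69.0 kcal/mol, 0.2 kcal/mol from the 68.8 kcal/mol at B3LYP-D3(BJ)/def2-SVP: within that allowance; taken as it is, the barrier at B3LYP/def2-SVP misses that at B3LYP-D3(BJ)/def2-SVP by 0.6 kcal/mol; this step is itself among the 181 steps counted.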